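`C[BH-:3](C)[O+:5]=[CH:6]Cc1ccc(Cl)cc1`

Two methyl groups and the hydrogen H3 sit on the boron atom B3 in the reaction as drawn, `C[BH-:3](C)[O+:5]=[CH:6]Cc1ccc(Cl)cc1>>C[B:3](C)[O:5][CH2:6]Cc1ccc(Cl)cc1`. As drawn, from left to right, this step is a hydride shift from boron to carbon in the Lewis adduct of a borane and a carbonyl compound.

The reactant `C[BH-:3](C)[O+:5]=[CH:6]Cc1ccc(Cl)cc1` is a single molecule with formal charges on two neighbouring atoms: B3 bears the negative charge and O5 the positive one. B3 has four bonds, to the two methyl carbons, to H3 and to O5. O5 has a single bond to B3 and a double bond to C6. C6 is the carbonyl carbon of the aldehyde part. Besides O5, it bears a hydrogen of its own and a methylene group. That methylene group links C6 to a benzene ring, and the ring carries a chlorine atom para to the methylene group. The three atoms B3, O5 and C6 thus form a chain, with H3 on its boron end and the carbonyl carbon at its other end.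

Between these atoms the drawing shows the following changes. The B3-H3 bond breaks, and the new bond H3-C6 forms. C6-O5 drops to a single bond. B3-O5 is drawn as a single bond on both sides of the reaction. The methyl groups, the methylene group, the ring and its chlorine atom keep the bonds they have in the reactant.

The product `C[B:3](C)[O:5][CH2:6]Cc1ccc(Cl)cc1` carries no formal charges. Its new bond is H3-C6, and C6 now bears two hydrogens, O5 and the methylene group. B3 now bears the two methyl groups and O5, and O5 has two single bonds, to B3 and to C6.

Both barriers count from the reactant at its lowest located minimum, at B3LYP-D3(BJ)/def2-SVP in the gas phase, with geometries and harmonic frequencies of that level; in this class one molecule passes through the saddle point. Added here is the change in zero-point energy, the energy that a molecule's vibrations keep even at absolute zero. A correction of -0.9 kcal/mol leads from 11.2 kcal/mol in electronic energy to 10.3 kcal/mol with zero-point energy. Four in five of 177 counted reactions of the class show a correction from -1.2 kcal/mol to -0.7 kcal/mol, median -0.9 kcal/mol. A margin of 0.3 kcal/mol around the electronic barrier less 0.9 kcal/mol took in at least four in five of these reactions: keep it for a further reaction. Here: 11.2 kcal/mol less 0.9 kcal/mol leaves 10.3 kcal/mol, against 10.3 kcal/mol computed: 0.0 kcal/mol apart, inside the margin.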